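Start and end of this step are drawn alike, with every bond in place: `c1c(cc[c:7](-[n:14]2[c:8]([c:10]([Cl:5])nc2)-[c:1]2[cH:13]nc[cH:3][c:9]2[N:12]([CH2:2]C)[CH2:6]C)[cH:4]1)S(=O)(C)=O`. The energies and structures were produced by a neural network potential named OrbMol v2. A pyridine ring and an imidazole ring stay joined through C1-C8, a diethylamino group stays on the pyridine through N12-C9, and a benzene ring stays on the imidazole through N14-C7, with a methylsulfonyl group on the far side of that benzene ring from C7. What happens here is the passage of two linked aromatic rings through one plane. When I look at a drawing like this, I begin with the atoms flanking the axis. Of the four atoms beside the axis, C10 bears a chlorine, N14 bears an aryl ring, C9 bears a nitrogen substituent and C13 bears a hydrogen. Then I mark the outer hydrogens worth watching: H2 sits on a methylene carbon of one ethyl arm, H4 on a benzene carbon beside C7, and H13 on C13.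

The drawing leaves several things open, and I put them to you like this. How far does the axis unwind on the way through? Does the angle at C8 open as the rings pass? Which atoms meet which, and how tightly? Do the diethylamino group and the benzene ring stay still meanwhile? What does the crossing cost, and does the path end level with its start?

Take the axis first. At the top the twist about C1-C8 comes to 12°; it is about 60° at the outset and about 60° at the finish. The dihedral angle C9-C1-C8-C10 is 179° at the top. The angle C1-C8-N14 is 125° at the outset, 128° at the top and 126° at the finish.

Next come the meetings between the rings. At the top C9 faces N14 and C13 faces C10. Where C9 passes N14, the nearest approach is H2···H4 at 2.64 Å. At the top, where C13 meets C10, H13···Cl5 is down to 2.31 Å. The passage with C9 facing C10 was not computed.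

The outer groups join in as well. N12-C9 turns as well on the way, and a turn about N14-C7 comes with the motion.

That leaves the energies. Barriers start from the first minimum, in gas-phase electronic energy, except where stated. The path passes through a saddle point 23.2 kcal/mol above the start in electronic energy, and the same crossing carries a free energy barrier of 23.8 kcal/mol at 298 K (Grimme's treatment of low modes). The path started from a single initial conformer. The step ends 5.7 kcal/mol above its start in electronic energy, and in free energy at 298 K the end lies at 5.2 kcal/mol against the start. The potential was fitted to ωB97M-V in def2-TZVPD. From its resting place at the finish, the molecule faces a barrier of 17.5 kcal/mol in electronic energy for the way back.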